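`Clc1cccc([N:4]=[N+:3]=[N-:7])c1.C[C:2]([N+](=O)[O-])=[CH2:5]`

One group differs between the two reactions: the one on N4 of the azide. In `Clc1cccc([N:4]=[N+:3]=[N-:7])c1` N4 carries a 3-chlorophenyl ring, and in `C[N:4]=[N+:3]=[N-:7]` it carries a methyl group. Everything else is identical, including the partner, `C[C:2]([N+](=O)[O-])=[CH2:5]`, where C2 holds a methyl group and a nitro group and C5 is the methylene end of the double bond.

Written out for the 3-chlorophenyl member, the reaction is `Clc1cccc([N:4]=[N+:3]=[N-:7])c1.C[C:2]([N+](=O)[O-])=[CH2:5]>>C[C@@:2]1([N+](=O)[O-])[N:7]=[N:3][N:4](c2cccc(Cl)c2)[CH2:5]1`. The methyl member is the same reaction with the other azide, `C[N:4]=[N+:3]=[N-:7].C[C:2]([N+](=O)[O-])=[CH2:5]>>C[N:4]1[N:3]=[N:7][C@:2](C)([N+](=O)[O-])[CH2:5]1`.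

Reading the drawing: N4 bonds to C5 and N7 bonds to C2, and these two new bonds close a five-membered ring of N4, N3, N7, C2 and C5. C5-C2 drops to a single bond, and N4-N3 drops to a single bond too. The varied group sits directly on N4, an atom that gains a bond. N7, at the other end of the azide, is two bonds away from N4 along the chain, and it gains a bond as well.

Open questions for later me. How high is the barrier with each group? At the transition state, has N4-C5, the bond on the changed atom, come as far in one member as in the other? What about N7-C2? What charges do the four atoms that gain bonds carry? How evenly do the two new bonds change, and where does each reaction end?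

Barrier comes first. Convention for everything below: barriers are counted from the separated molecules; unless something else is named they are given in electronic energy, in the gas phase, at ωB97M-V/def2-TZVP//B3LYP-D3(BJ)/def2-SVP. For the swap itself, going from the methyl member to the 3-chlorophenyl member raises the barrier in electronic energy above the separated molecules at ωB97M-V/def2-TZVP//B3LYP-D3(BJ)/def2-SVP in the gas phase by 2.2 kcal/mol, from 15.2 kcal/mol to 17.4 kcal/mol.

Now to each transition state, where the reacting atoms form a ring of five atoms in both members. Definitions to keep straight: by bond order is meant the Wiberg bond order in the IAO basis, by charge the IAO charge, at B3LYP-D3(BJ)/def2-SVP. On position along the path, the transition state is early in both members.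

The bond to inspect in each member is N4-C5, on the atom that carries the changed group. Then comes N7-C2, and then the charges on N4, N7, C5 and C2. The two members are about the same in the mean share of their change in bond order that the two forming bonds have made, the charge on N4, the charge on N7, the charge on C5 and the charge on C2, all at the transition state.

What differs is the evenness of the two new bonds, N4-C5 and N7-C2: the synchronicity at the transition state of the methyl member, 0.81, is smaller than that at the transition state of the 3-chlorophenyl member, 0.89.

Now the end of the path, the closed rings `C[C@]1([N+](=O)[O-])CN(c2cccc(Cl)c2)N=N1` and `CN1C[C@@](C)([N+](=O)[O-])N=N1`. The reaction energy in electronic energy between the separate, relaxed molecules of the two sides at ωB97M-V/def2-TZVP//B3LYP-D3(BJ)/def2-SVP in the gas phase for the 3-chlorophenyl member, -29.7 kcal/mol, is higher than that for the methyl member, -30.8 kcal/mol.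

Finally, the barrier pair once again: the barrier in electronic energy above the separated molecules at B3LYP-D3(BJ)/def2-SVP in the gas phase for the 3-chlorophenyl member, 12.1 kcal/mol, is higher than that for the methyl member, 10.1 kcal/mol.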